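Reading `c1ccc([C:4]2=[C:7](C3OCCO3)[C:9](=[O:6])[C:8](=[O:5])[O:3]2)cc1>>[O+:5]#[C-:8].c1ccc([C:4](=[O:3])[C:7](C2OCCO2)=[C:9]=[O:6])cc1` from the left, a phenyl ring sits on C4 and a five-membered ring holding two oxygens sits on C7, and these two carbons share a double bond in the starting ring. The step drawn here, read from left to right, is a loss of carbon monoxide from a furan-2,3-dione to an alpha-oxoketene.

The starting molecule is built on a five-membered ring of O3, C4, C7, C9 and C8. The atom of the side ring bonded to C7 is a carbon that carries both of that ring's oxygens and one hydrogen. C8 carries O5 as a carbonyl oxygen and is bonded to the ring oxygen O3, the ester end of the ring. C9 carries O6 as a ketone carbonyl oxygen, and the two carbonyl carbons C8 and C9 are bonded to each other.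

The product side holds two molecules. One is carbon monoxide, made of C8 and O5, drawn with a negative charge on C8 and a positive charge on O5. The other is the open-chain alpha-oxoketene, in which C7 carries the side ring, C9 and C4, while C4 carries the phenyl ring and O3.

O3-C8 breaks and C8-C9 breaks, and no bond joins a new pair of atoms. O3-C4 rises to a double bond, giving a ketone at C4. C9-C7 rises to a double bond, giving the ketene unit that ends in O6. C7-C4 drops to a single bond. C8-O5 is drawn double on the left and triple on the right.

A reaction energy is the difference between the separate, relaxed molecules of the two sides; only the level of the energy changes: the geometries are those of B3LYP-D3(BJ)/def2-SVP; the energies are electronic, in the gas phase. The reaction energy of this step is 23.4 kcal/mol at B3LYP-D3(BJ)/def2-SVP, 15.7 kcal/mol at B3LYP-D3(BJ)/def2-TZVP, a shift of -7.7 kcal/mol. Within the class, over 350 counted steps, the median shift is -6.6 kcal/mol, with eight of ten between -7.7 kcal/mol and -6.1 kcal/mol; this step is among those counted and lies at the lower end of that span. For a further step of this class, take 6.6 kcal/mol off its reaction energy at B3LYP-D3(BJ)/def2-SVP to estimate the one at B3LYP-D3(BJ)/def2-TZVP; the margin is 1.1 kcal/mol (how far the span above reaches from its median); it is the shift's spread that the margin measures: how near either level comes to the true value is another matter. Worked on this step, 23.4 kcal/mol less 6.6 kcal/mol makes 16.8 kcal/mol, against 15.7 kcal/mol at B3LYP-D3(BJ)/def2-TZVP, a gap of 1.1 kcal/mol, inside the margin.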